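Which bonds have to be made and broken in the step `O=C(C(F)(F)F)[C:2]#[N+:1][S-:6].CN(C)[C:7]#[N:9]>>CN(C)[c:7]1[s:6][n:1][c:2](C(=O)C(F)(F)F)[n:9]1`, and what does each molecule bring to it?

The step drawn here, read from left to right, is a 1,3-dipolar cycloaddition of a nitrile sulfide to a cyano group.

Two bonds have to be made, C2-N9 and S6-C7. The step severs no connection between two atoms outright. What is given up is bond multiplicity: C2-N1 is a triple bond on the left and a double bond in a Kekulé drawing of the product, and N9-C7 is likewise triple on the left and double in that drawing.

The nitrile sulfide is a three-atom unit with a formal positive charge on N1 and a formal negative charge on S6. Its carbon end, C2, bears a trifluoroacetyl group, a ketone carbonyl that carries a trifluoromethyl group. The other molecule is dimethylcyanamide: C7 of its cyano group bears a dimethylamino group, and N9 is the terminal atom. Of the two ways to pair the ends of these units, the drawing takes this one: carbon C2 with nitrogen N9, and sulfur S6 with carbon C7. The product is one neutral molecule, a thiadiazole whose five-membered ring consists of S6, N1, C2, N9 and C7, and the formal charges of the nitrile sulfide are gone.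

A single level serves throughout, B3LYP-D3(BJ)/def2-SVP in the gas phase, for geometries and harmonic frequencies too; for both reaction energies the reactant side's energy is taken off the product side's: a difference between the separate, relaxed molecules of the two sides; in this class two molecules become one. In electronic energy the reaction energy is -63.5 kcal/mol, with zero-point energy -59.9 kcal/mol: this step's correction comes to +3.6 kcal/mol. Joining two molecules into one turns part of their free motion into vibrations; each vibration holds zero-point energy even at absolute zero, and the product side carries more of that energy. Leaving the class aside and counting all 22,029 computed steps in which two molecules become one, none larger than 28 non-hydrogen atoms, the corrections have their median at +4.5 kcal/mol; +3.4 kcal/mol to +5.6 kcal/mol holds four in five; for a similar step of a class not counted here: add 4.5 kcal/mol to its electronic reaction energy; margin 1.1 kcal/mol. That count is mostly of cycloadditions, though, and a whole class of any kind can lie outside its margin. Within the class, over 61 counted steps, the correction has its median at +3.7 kcal/mol; +3.4 kcal/mol to +4.9 kcal/mol holds four of five; the step told here stands inside that range. For a further step of the class: add 3.7 kcal/mol to its electronic reaction energy to obtain the one with zero-point energy; margin 1.2 kcal/mol (how far that range reaches from its median); the two margins come from how far the corrections scatter; the error of the level itself is in neither. For this step the count of molecules alone leads to -59.0 kcal/mol, the calculation to -59.9 kcal/mol: a gap of 0.9 kcal/mol, inside the count's margin of 1.1 kcal/mol. With the class's median instead, -63.5 kcal/mol plus 3.7 kcal/mol makes -59.8 kcal/mol, 0.1 kcal/mol away from the computed -59.9 kcal/mol, inside the class's margin of 1.2 kcal/mol; on this step the class's rule is the closer of the two.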